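Which bonds have to be made and broken in `C[C:2]#[N+:8][C-:7](c1ccccc1)[CH:10]=[C:4](C)[CH3:6]>>C/[CH:2]=[N:8]/[C:7](c1ccccc1)=[CH:10]\[C:4](C)=[CH2:6]`? As drawn, from left to right, this step is a [1,6] shift of hydrogen from a methyl group, cis to the dipole on the far carbon of the vinyl group, to the nitrile carbon of a C-vinyl nitrile ylide, giving a 2-azatriene.

H6-C2 forms and H6-C6 breaks. H6 passes from C6 to C2.

What does the reactant hold at these atoms? C2 carries a methyl group and a triple bond to N8, which bears the formal positive charge. C7 bears the formal negative charge and is joined to N8, to a phenyl group and to C10. C10 carries one hydrogen and a double bond to C4. C4 holds two methyl groups, and the carbon of one of them is C6, the atom that gives up H6.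

What do the other bonds of the chain become? C6-C4 rises to a double bond, which makes C6 a methylene end. C4-C10 drops to a single bond. C10-C7 rises to a double bond.

What stands at the nitrogen in the product? The triple bond from N8 to C2 is drawn there as a double bond. The product is neutral, with H6 and the methyl group on C2.

A barrier is counted from the reactant at its lowest located minimum; all barriers rest on electronic energies from B3LYP-D3(BJ)/def2-SVP; a solvent model enters by single points alone, on the geometries optimised in the gas phase. The barrier of this step is 11.0 kcal/mol in the gas phase, 12.0 kcal/mol in a conductor-like polarizable continuum model of acetonitrile, and the shift is +1.0 kcal/mol. With 166 steps of this class counted, the shifts centre on a median of +1.2 kcal/mol, with eight of ten inside +0.8 kcal/mol to +1.5 kcal/mol; this step is one of the counted; it lies within that span. For a further step that belongs to this class, add 1.2 kcal/mol to the value in the gas phase, and the result estimates that step's barrier in the conductor-like model of acetonitrile; that estimate has a margin of 0.4 kcal/mol, the span's greatest distance from the median; what the margin covers is the shift's spread among the counted steps, not a model's error. Carried out on this step, the rule gives 11.0 kcal/mol plus 1.2 kcal/mol, that is 12.2 kcal/mol; in the conductor-like model of acetonitrile the calculation finds 12.0 kcal/mol, so that 0.2 kcal/mol lies between the two, inside the margin; had nothing been added, 1.0 kcal/mol would lie between the two.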